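Let us start at the board with the step as drawn: `CC/[CH:1]=[N+:3](/C)[O-:7].COC[CH:6]=[CH2:9]>>CC[C@H:1]1[N:3](C)[O:7][CH2:9][C@H:6]1COC`. On the left, C1 carries an ethyl group and one hydrogen, and it is doubly bonded to N3. That nitrogen bears a formal plus charge, a methyl group and O7, which bears the formal minus charge. In the other partner, C6 carries a methoxymethyl group, while C9 is a bare methylene end. As drawn, from left to right, this step is a 1,3-dipolar cycloaddition of a nitrone to an alkene. C1-C6 and O7-C9 form as new bonds, while C1-N3 and C6-C9 each drop to a single bond. The path we follow here is the exo one.

How high should the barrier be? From the structures one would expect a moderate frontier orbital gap, with no strong electronic activation on either partner. The forecaster reasoned that the barrier would depend mostly on the cost of bending both partners and on contact between the ethyl and methoxymethyl groups. The forecaster reasoned that the overall energy would gain from two sigma bonds replacing one pi bond of each partner. It expected a strongly negative reaction energy, moderated somewhat by the carbon-oxygen bond, which it mistook for the product's weak bond; that is in fact the nitrogen-oxygen bond.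

Now we need a common convention for the energies: unless something else is named, barriers are counted from the separated molecules and given in electronic energy, in the gas phase, at ωB97M-V/def2-TZVP//B3LYP-D3(BJ)/def2-SVP. For this saddle point, the calculation gives a 15.9 kcal/mol barrier above the separated molecules, in electronic energy at ωB97M-V/def2-TZVP//B3LYP-D3(BJ)/def2-SVP in the gas phase. On the height of that saddle point, the blind forecast of 14.0 kcal/mol for the barrier in electronic energy above the separated molecules at ωB97M-V/def2-TZVP//B3LYP-D3(BJ)/def2-SVP in the gas phase proved 1.9 kcal/mol too low, which counts as a hit.

Next we keep the geometries and change the method: the barrier in electronic energy above the separated molecules in the gas phase, always with the saddle point and the minima on both sides as optimised at B3LYP-D3(BJ)/def2-SVP, comes to 10.6 kcal/mol at B3LYP-D3(BJ)/def2-SVP, 13.7 kcal/mol at PBE0-D3(BJ)/def2-TZVP, 15.2 kcal/mol at ωB97X-D/6-311+G(d,p), 17.2 kcal/mol at ωB97X-D/def2-TZVP and 15.9 kcal/mol at ωB97M-V/def2-TZVP. Let us measure the other methods against the level of the geometries themselves. First, from B3LYP-D3(BJ)/def2-SVP to PBE0-D3(BJ)/def2-TZVP//B3LYP-D3(BJ)/def2-SVP the barrier, counted from the separated molecules, rises by 3.1 kcal/mol; both barriers are in electronic energy in the gas phase. Second, from B3LYP-D3(BJ)/def2-SVP to ωB97X-D/6-311+G(d,p)//B3LYP-D3(BJ)/def2-SVP the barrier, counted from the separated molecules, rises by 4.6 kcal/mol; both barriers are in electronic energy in the gas phase. Third, from B3LYP-D3(BJ)/def2-SVP to ωB97X-D/def2-TZVP//B3LYP-D3(BJ)/def2-SVP the barrier, counted from the separated molecules, rises by 6.6 kcal/mol; both barriers are in electronic energy in the gas phase.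

Where does the step lead? We find a reaction energy of -25.8 kcal/mol between the minima at the two ends of the path, in electronic energy at ωB97M-V/def2-TZVP//B3LYP-D3(BJ)/def2-SVP in the gas phase. We also have a reaction energy of -21.3 kcal/mol between the minima at the two ends of the path, in electronic energy at B3LYP-D3(BJ)/def2-SVP in the gas phase. The calculation adds a reaction energy of -32.1 kcal/mol between the separate, relaxed molecules of the two sides, in electronic energy at ωB97M-V/def2-TZVP//B3LYP-D3(BJ)/def2-SVP in the gas phase. The blind forecast of -31.0 kcal/mol for the reaction energy in electronic energy between the separate, relaxed molecules of the two sides at ωB97M-V/def2-TZVP//B3LYP-D3(BJ)/def2-SVP in the gas phase proved 1.1 kcal/mol too high, which counts as a hit.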